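The structure is `o1[c:3](=[O:8])[c:2](-[c:9]2[cH:1]cc(O)c[c:5]2[Cl:10])[c:7]([CH3:4])c2ccc(cc12)O`. Starting at the hydroxyl group on the fused benzene ring, the eye travels across the ring fusion to the ring oxygen, on to C3 of the lactone ring, and then to C2, where the single bond C2-C9 leaves for a chlorinated phenol ring with its hydroxyl group opposite C9. Energies and structures were obtained with a neural network potential named OrbMol v2. The moving part is the bond C2-C9, and the account stays with it from here on. The motion is a biaryl-type turn through the plane. Next to the axis, C3 bears a carbonyl oxygen, C7 bears a methyl group, C1 bears a hydrogen and C5 bears a chlorine. In the flat form C7 lines up with C1, and C3 with C5. Only this passage was computed, not the one that brings C7 past C5.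

The forecaster, given only the drawing and the motion, began from the flanking positions, all occupied by heavy groups except the position holding H1. The forecaster reasoned that the rings sat nearly perpendicular at the minimum, since conjugation across the bond could not compete with the crowding, and that the chlorine leaned a little away from the methyl group toward the carbonyl side, with the tilt kept small by repulsion between the lone pairs on chlorine and O8. In the flat form the forecaster saw the methyl group meeting H1 and the chlorine meeting the carbonyl, and judged this the easier planar passage, as the methyl group and the chlorine avoided each other. The forecaster still counted the passage costly, with the chlorine squeezing past O8 in both steric contact and repulsion between electron-rich atoms, and the methyl hydrogens pressing against H1. Bending of the exocyclic bonds, widening of ring angles and some puckering were expected to relieve part of the strain, and restored conjugation, helped by the hydroxyl group opposite C9, was expected to give a small further gain. Even so, the forecaster held that a biaryl blocked on this many sides carried a substantial barrier.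

The calculation then answers the forecast point by point. At the saddle point the twist about C2-C9 comes to 7°; it is about 75° in the form it leaves and about 80° in the form it reaches. On the twist at the start the forecaster gave 80°, which is about 5° too wide. Where C7 passes C1, H4···H1 closes to 2.03 Å at the saddle point, and where C3 passes C5, O8···Cl10 closes to 2.76 Å at the transition state. The potential imitates ωB97M-V with def2-TZVPD. The angle C2-C9-C1 goes from 121° through 118° at the saddle to 121°. C2-C9 is 1.49 Å at all three points. Energies are gas-phase electronic energy, measured from the starting form, save where noted. The path crosses a saddle point 26.8 kcal/mol above the start in electronic energy. The path started from a single initial conformer. The same crossing carries a free energy barrier of 28.5 kcal/mol at 298 K (low modes after Grimme). On the barrier in electronic energy the forecaster gave 17.0 kcal/mol, which is 9.8 kcal/mol too low. End minus start is 0.2 kcal/mol in electronic energy, too little to call one the lower. In free energy at 298 K the end lies at 0.2 kcal/mol against the start.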